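At the reactant end of the path stand two separate molecules, the nitrone `C=CC[N+:2](=[CH2:9])[O-:6]` and the alkyne `CC[C:1]#[C:4]C(C)=O`. In the nitrone, N2 carries an allyl group, a double bond to the methylene carbon C9 and a single bond to O6; as drawn, N2 bears a formal positive charge and O6 a formal negative one. In the alkyne, the triple bond C1-C4 has an ethyl group on C1 and an acetyl group on C4. The product as drawn is `C=CC[N:2]1[CH2:9][C:1](CC)=[C:4](C(C)=O)[O:6]1`. Its N2 and O6 are drawn neutral. As drawn, from left to right, this step is a 1,3-dipolar cycloaddition of a nitrone to an alkyne.

Set side by side, the two drawings show which bonds must change. Two bonds form, C9-C1 and O6-C4, and they close a five-membered ring that runs N2, C9, C1, C4, O6. C9-N2 drops to a single bond, and C9 becomes a ring methylene between N2 and C1. C1-C4, a triple bond in the alkyne, is a double bond in the ring, with the ethyl group still on C1 and the acetyl group still on C4. The allyl group on N2 is drawn alike on both sides.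

The drawings leave the heights and the timing open, and those belong to the calculation. Two conventions apply to all that comes next. What follows is electronic energy at B3LYP-D3(BJ)/def2-SVP in the gas phase, with each barrier counted from the complex of the two partners, wherever nothing else is named. The charges are IAO charges and the bond orders are of Wiberg's kind, in the IAO basis.

The pairs of atoms to look at are C9 with C1 and O6 with C4. 25% of the way along the stretch of the path in which the bonds change, the electronic energy at B3LYP-D3(BJ)/def2-SVP in the gas phase lies 12.9 kcal/mol above the complex of the two partners; C9-C1 measures 2.29 Å (bond order 0.21), O6-C4 measures 2.41 Å (0.12).

Where does the transition state lie? 39% of the stretch of the path in which the bonds change lies before the transition state. How high is the barrier? The calculation finds a 14.7 kcal/mol barrier in electronic energy above the complex of the two partners at B3LYP-D3(BJ)/def2-SVP in the gas phase. Beside it stands a 17.1 kcal/mol barrier in electronic energy above the complex of the two partners at ωB97M-V/def2-TZVP//B3LYP-D3(BJ)/def2-SVP in the gas phase.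

How far have the bond changes come at the transition state? Judged by how far the bond changes have come at the transition state, 32% on average (under 40% early, over 60% late), the transition state is early; the per cent of the stretch says where it lies on the way, which is another measure.

Do C9-C1 and O6-C4 change together, or one after the other? Along the path O6-C4 lags behind C9-C1. C9-C1 is half changed at 43% of the stretch of the path in which the bonds change, and O6-C4 is half changed at 65% of that stretch. The path runs in one stage.

C9 and C1, O6 and C4 are again the atoms to look at. 97% of the way along the stretch of the path in which the bonds change, the electronic energy at B3LYP-D3(BJ)/def2-SVP in the gas phase lies 19.6 kcal/mol below the complex of the two partners; C9-C1 measures 1.54 Å (bond order 0.96), O6-C4 measures 1.47 Å (0.93). From the point at 97% of that stretch the energy has 22.1 kcal/mol yet to fall to the minimum at the product end of the path. The calculation gives a reaction energy of -41.7 kcal/mol in electronic energy between the minima at the two ends of the path at B3LYP-D3(BJ)/def2-SVP in the gas phase.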